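`C[N+:4](=[CH2:7])[N-:6]C(=O)C(F)(F)F.C/[CH:1]=[CH:3]/CO>>C[N:4]1[CH2:7][C@@H:3](CO)[C@H:1](C)[N:6]1C(=O)C(F)(F)F`

`C[N+:4](=[CH2:7])[N-:6]C(=O)C(F)(F)F.CO/[CH:3]=[CH:1]/C>>CO[C@H:3]1[CH2:7][N:4](C)[N:6](C(=O)C(F)(F)F)[C@@H:1]1C`

The two reactions drawn here belong to one class: read from left to right, each is a 1,3-dipolar cycloaddition of an azomethine imine to an alkene.

The dipole is the same in both reactions. It is a chain of C7, N4 and N6: C7 is a methylene end double-bonded to N4, N4 carries a methyl group and the formal plus charge, and N6 carries the formal minus charge and a trifluoroacetyl group. The alkene partner is built alike up to one group: a trans double bond between C1 and C3, with a methyl group on C1. The bond changes are shared as well. C7-C3 forms as a new bond, and N6-C1 forms as a new bond. C7-N4 drops to a single bond, and C3-C1 drops to a single bond. No atom leaves either molecule, and the drawn product has no formal charges on N4 and N6. The one group that is changed sits on C3, an atom that takes on a new bond. In the hydroxymethyl member, C3 carries a hydroxymethyl group: a carbon stands on C3, and the oxygen with its hydrogen is attached to that carbon. In the methoxy member, C3 carries a methoxy group: the oxygen stands directly on C3, and a methyl group is attached to that oxygen. Each product is a saturated five-membered ring of three carbons and two nitrogens side by side. Going round that ring, one meets N4 with its methyl group, C7, C3 with the varied group, C1 with its methyl group, and N6 with its trifluoroacetyl group, bonded back to N4.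

Gaps of 1.0 kcal/mol or less are left uncalled; the two barriers have the same kind of zero: the separated molecules; the geometries come from B3LYP-D3(BJ)/def2-SVP for both levels; electronic energy and the gas phase apply to every barrier here.

At M06-2X/def2-TZVP the calculation gives 12.4 kcal/mol for the hydroxymethyl member and 15.5 kcal/mol for the methoxy member, a gap of 3.1 kcal/mol with the hydroxymethyl member as the lower.

At ωB97M-V/def2-TZVP one finds a barrier of 11.5 kcal/mol for the hydroxymethyl member and of 14.3 kcal/mol for the methoxy member: the hydroxymethyl member has the lower barrier, by 2.8 kcal/mol.

With the change of level the hydroxymethyl member's barrier moves by -0.9 kcal/mol and the methoxy member's by -1.2 kcal/mol; taken as the methoxy member's barrier less the hydroxymethyl member's, the gap is +3.1 kcal/mol at M06-2X/def2-TZVP and +2.8 kcal/mol at ωB97M-V/def2-TZVP, a move of 0.3 kcal/mol.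

For the 242 pairs counted in this class, which 267 reactions make up, 0.7 kcal/mol is the median size of a barrier's move and 0.2 kcal/mol that of a gap's; eight of ten gaps move by 0.4 kcal/mol or less; 189 of the pairs have a gap that is called at M06-2X/def2-TZVP: at ωB97M-V/def2-TZVP the order is kept in 182 of these, turned round in none and too close to call in 7; the class's count takes in this pair too.

Turning to a further pair of the class, the gap at M06-2X/def2-TZVP stands for the gap at ωB97M-V/def2-TZVP, give or take 0.4 kcal/mol in eight cases of ten; against a gap's 0.2 kcal/mol, a barrier's own median move is 0.7 kcal/mol: twice as much or more; these numbers leave aside how near either level comes to the truth.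

This pair's own move of the gap, 0.3 kcal/mol, lies within the 0.4 kcal/mol that covers eight cases of ten; and the order stands: the lower barrier is the hydroxymethyl member's at M06-2X/def2-TZVP and at ωB97M-V/def2-TZVP.

How often such an estimate holds was counted on some computed cases of the class; for further cases it may hold less often.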